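`CC(C)[C@@H:3]1[C:9](C)=[CH:8][S:4]1`

Which bonds must be made and broken among S4-C3, S4-C8, C9-C3 and C8-C9 in `CC(C)[C@@H:3]1[C:9](C)=[CH:8][S:4]1>>CC(C)/[CH:3]=[C:9](\C)[CH:8]=[S:4]`, and what does the step come to in energy?

The step drawn here, read from left to right, is a four-electron ring opening of a 2H-thiete.

S4-C3 breaks, and the ring opens there. S4-C8 rises to a double bond, C9-C3 rises to a double bond, and C8-C9 drops to a single bond. No pair of atoms that stands apart in the reactant ends up bonded. The reactant `C[C:9]1=[CH:8][S:4][C@@H:3]1C(C)C` is a four-membered ring of one sulfur and three carbon atoms, with one carbon-carbon double bond in it. The product `C/[C:9]([CH:8]=[S:4])=[CH:3]\C(C)C` is an open chain, a thioaldehyde with a carbon-carbon double bond next to its carbon-sulfur double bond. C3 carries an isopropyl group and one hydrogen; it is a stereocentre on the reactant side and an alkene carbon on the product side. C9 carries a methyl group, C8 one hydrogen. The C9-C3 double bond is drawn with the isopropyl group on the same side as the methyl group and C8 across from it.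

Energies, geometries and harmonic frequencies alike come from B3LYP-D3(BJ)/def2-SVP, gas phase; in this class one molecule becomes another; a reaction energy here is the product side's energy less the reactant side's, taken between the reactant and the product, each at its lowest located minimum; free energies are for ideal gases at 298.15 K, each species at 1 atm. The correction of this step is -1.5 kcal/mol: its reaction energy is -7.2 kcal/mol in electronic energy and -8.7 kcal/mol in free energy. The entropy term alone comes to -1.8 kcal/mol: as many molecules leave as entered, and what changes is mostly vibration; beside the entropy term stands +0.3 kcal/mol of zero-point energy and thermal enthalpy. For the 14,077 computed steps of whatever class in which one molecule becomes another, the largest with 26 non-hydrogen atoms, the middle one of the corrections is 0.0 kcal/mol; four in five stay between -1.7 kcal/mol and +2.8 kcal/mol; for any such step of a class not counted here the electronic reaction energy stands as the estimate; margin 2.8 kcal/mol. Counting this class alone, 52 steps give a median correction of -0.9 kcal/mol, four in five between -1.5 kcal/mol and -0.2 kcal/mol; this step lies at the lower end of that range. On a further step of the class the estimate of the reaction energy in free energy is its electronic reaction energy less 0.9 kcal/mol, give or take 0.7 kcal/mol, that range's farthest reach from its median; the two margins come from how far the corrections scatter; the error of the level itself is in neither. Worked on this step, the rule by the count of molecules keeps -7.2 kcal/mol; computed: -8.7 kcal/mol; 1.5 kcal/mol apart, inside the count's margin of 2.8 kcal/mol. Worked with the class's median, -7.2 kcal/mol less 0.9 kcal/mol comes to -8.1 kcal/mol, 0.6 kcal/mol from the computed -8.7 kcal/mol, inside the class's margin of 0.7 kcal/mol; the nearer estimate is the class's.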